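On seeing `CC(C)/[CH:3]=[S+:9]/[O-:1].FC(F)(F)C(F)(F)[CH:4]=[CH2:5]>>CC(C)[C@H:3]1[S:9][O:1][CH2:5][C@H:4]1C(F)(F)C(F)(F)F` the forecaster thought at once of the negative oxygen O1 at one end of the three-atom unit.

As drawn, from left to right, this step is a 1,3-dipolar cycloaddition of a sulfine (a thiocarbonyl oxide) to an alkene.

Partner A is `CC(C)/[CH:3]=[S+:9]/[O-:1]`, which bears O1, C3 and S9, and partner B is `[CH2:5]=[CH:4]C(F)(F)C(F)(F)F`, which bears C4 and C5.

Which bonds must change? C3-C4 and O1-C5 are the two that form, and C3-S9 and C4-C5 each drop to a single bond. The drawn product has a five-membered ring of C3, S9, O1, C5 and C4. The isopropyl group stands on C3 and the pentafluoroethyl group on C4.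

Which ends should meet? The forecaster reasoned that the pentafluoroethyl group would draw electron density away and leave C5 the carbon most eager to accept electrons. It expected O1 to reach toward C5 and the carbon C3 to meet C4.

How should the two new contacts compare? The forecaster reasoned that charge would drive O1-C5 and that this bond should be the shorter one. It expected C3-C4 between its two substituted carbons to be the longer one.

How high should the climb be, and where should its top lie? The forecaster judged that the isopropyl and pentafluoroethyl groups would add to the cost. It expected the ring formation to release energy and to keep the transition state central on the path.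

Is there one saddle point between the partners and the ring? The optimised structure has a single imaginary frequency of 431i cm-1. Along the path the bonds change in one stage.

Which bonds move in that mode? Of the stretching of the two forming bonds in the imaginary mode, C3-C4 makes up 46%, and of the stretching of the two forming bonds in the imaginary mode, O1-C5 makes up 54%.

How long are the new contacts at the saddle point? The carbon end comes out with a C3-C4 distance of 2.31 Å at the transition state. The forecast of 2.30 Å for C3-C4 is 0.01 Å shorter than the calculated value and counts as a hit.

The oxygen end of the optimised structure has an O1-C5 distance of 1.98 Å. The forecast of 2.05 Å for O1-C5 is 0.07 Å longer than the calculated value and counts as a hit.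

Beside these stand a C3-C4 distance of 1.57 Å at the product end of the path and an O1-C5 distance of 1.42 Å.

How far along the path does the saddle point lie? By bond order is meant the Wiberg bond order in the IAO basis, by charge the IAO charge, at B3LYP-D3(BJ)/def2-SVP. The new contacts carry a C3-C4 bond order of 0.35 at the transition state and an O1-C5 bond order of 0.42. The bonds of the dipole and the alkene carry a C3-S9 bond order of 1.35, a C4-C5 bond order of 1.46 and an S9-O1 bond order of 1.11. C3-C4 has covered 36% of the way to its product bond order, and O1-C5 has covered 42% of the way to its product bond order. On average the two forming bonds stand at 39% of their change in bond order. The blind forecast that the transition state would be central does not hold: this is an early transition state.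

Which pair of frontier orbitals lies closer? Partner A has the HOMO of partner A at -6.7 eV at B3LYP-D3(BJ)/def2-SVP and the LUMO of partner A at -1.9 eV at B3LYP-D3(BJ)/def2-SVP. Partner B has the HOMO of partner B at -8.4 eV at B3LYP-D3(BJ)/def2-SVP and the LUMO of partner B at -1.0 eV at B3LYP-D3(BJ)/def2-SVP. The gap from the HOMO of partner A to the LUMO of partner B at B3LYP-D3(BJ)/def2-SVP, 5.6 eV, is smaller than the gap from the HOMO of partner B to the LUMO of partner A at B3LYP-D3(BJ)/def2-SVP, 6.5 eV.

What does it cost to shape the partners for the saddle point? What follows is electronic energy at ωB97M-V/def2-TZVP on geometries from B3LYP-D3(BJ)/def2-SVP in the gas phase wherever nothing else is named, with each barrier counted from the separated molecules. The electronic distortion energy of partner A at B3LYP-D3(BJ)/def2-SVP in the gas phase, 13.8 kcal/mol, is larger than that of partner B, 10.5 kcal/mol. Against this stands an electronic interaction energy of -18.7 kcal/mol between the two distorted partners at the transition state at B3LYP-D3(BJ)/def2-SVP in the gas phase.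

What separates the two ends of the step? The calculation gives a reaction energy in electronic energy between the separate, relaxed molecules of the two sides at ωB97M-V/def2-TZVP//B3LYP-D3(BJ)/def2-SVP in the gas phase that comes to -31.5 kcal/mol.

How high is the climb? The functional of the geometries yields a barrier in electronic energy above the separated molecules at B3LYP-D3(BJ)/def2-SVP in the gas phase that comes to 5.7 kcal/mol. The second figure for the climb is a barrier in electronic energy above the separated molecules at ωB97M-V/def2-TZVP//B3LYP-D3(BJ)/def2-SVP in the gas phase that comes to 18.9 kcal/mol. The blind forecast of 18.0 kcal/mol for the barrier in electronic energy above the separated molecules at ωB97M-V/def2-TZVP//B3LYP-D3(BJ)/def2-SVP in the gas phase lies 0.9 kcal/mol under the calculated value and counts as a hit.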